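What exactly changes between the two sides of this step, and what should I take from its numbers?

Let us begin with the groups, since they can be read straight from the drawing. In the pyrone `O=c1o[cH:9][cH:5][cH:3][c:6]1C(F)(F)F`, C6 carries the trifluoromethyl group and is bonded to the carbonyl carbon of the ring, while C9 carries a hydrogen and is bonded to the ring oxygen. In the alkyne `C1CC1[C:4]#[CH:7]`, C4 carries a cyclopropyl group and C7 carries a hydrogen. The whole reaction is `O=c1o[cH:9][cH:5][cH:3][c:6]1C(F)(F)F.C1CC1[C:4]#[CH:7]>>O=C1O[C@@H:9]2[CH:5]=[CH:3][C@@:6]1(C(F)(F)F)[C:4](C1CC1)=[CH:7]2`. The step drawn here, read from left to right, is a Diels-Alder reaction of a 2-pyrone with an alkyne.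

Now take the product, `O=C1O[C@@H:9]2[CH:5]=[CH:3][C@@:6]1(C(F)(F)F)[C:4](C1CC1)=[CH:7]2`, a bridged bicyclic lactone. Two bonds form: C6-C4 joins the pyrone carbon bearing the trifluoromethyl group to the alkyne carbon bearing the cyclopropyl group, and C9-C7 joins the pyrone carbon next to the ring oxygen to the alkyne carbon bearing hydrogen. No connection between two atoms is gone on the product side. In the former pyrone ring, C6-C3 drops to a single bond, C5-C9 drops to a single bond, and C3-C5 rises to a double bond. C4-C7, a triple bond in the alkyne, is a double bond in the product. C6 has four carbon neighbours in the product: C3, C4, the carbonyl carbon and the carbon of the trifluoromethyl group. C9 has C5, C7, the ring oxygen and its hydrogen. These two atoms are the bridgeheads, linked by three bridges: C3 with C5, C4 with C7, and the carbonyl carbon with the ring oxygen.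

The energies are electronic, in the gas phase; by reaction energy is meant the difference between the separate, relaxed molecules of the two sides; both levels are run on one set of geometries, from B3LYP-D3(BJ)/def2-SVP. For this step the calculation gives a reaction energy of -37.6 kcal/mol at B3LYP-D3(BJ)/def2-SVP and of -29.1 kcal/mol at B3LYP-D3(BJ)/def2-TZVP; the shift is +8.5 kcal/mol. In this class, with 389 steps counted, the same change of level shifts the reaction energy by +7.0 kcal/mol in the median, by +6.3 kcal/mol to +8.0 kcal/mol in eight of ten; this step is among those counted and lies over that span. For a further step in this class, add 7.0 kcal/mol to the value at B3LYP-D3(BJ)/def2-SVP, and the result estimates its reaction energy at B3LYP-D3(BJ)/def2-TZVP, give or take 1.0 kcal/mol (how far the span above reaches from its median); the margin is on the shift between the two levels alone, not on how accurate either level is. For this step the rule yields -37.6 kcal/mol plus 7.0 kcal/mol, that is -30.6 kcal/mol, where B3LYP-D3(BJ)/def2-TZVP gives -29.1 kcal/mol, a gap of 1.5 kcal/mol, outside the margin. On the same geometries the more reliable ωB97M-V/def2-TZVP gives this step a reaction energy of -39.4 kcal/mol.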